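`Clc1ccc([N:4]=[N+:7]=[N-:6])cc1.C[C:8]#[C:9]Br`

Which bonds have to be made and which have to go, with N4-C9 and N6-C8 as the new ones to look for? Read them off the step as drawn: `Clc1ccc([N:4]=[N+:7]=[N-:6])cc1.C[C:8]#[C:9]Br>>C[c:8]1[n:6][n:7][n:4](-c2ccc(Cl)cc2)[c:9]1Br`. The step drawn here, read from left to right, is a 1,3-dipolar cycloaddition of an azide to an alkyne.

Start on the left. What is the azide here? It is a chain of three nitrogens, N4, N7 and N6, with N4 bonded to a benzene ring, and that ring carries a chlorine para to the carbon bearing N4. You see double bonds N4-N7 and N7-N6, a formal positive charge on N7 and a formal negative charge on N6. And the partner? It is an alkyne with a triple bond between C8 and C9; C8 carries a methyl group and C9 a bromine. On the right stands one molecule, a triazole, with its ring running C8, N6, N7, N4, C9 and back to C8. What is new there? N4-C9 forms and N6-C8 forms, and these new bonds close the ring. What is gone? No atom leaves. The triple bond and the two double bonds of the azide are gone as drawn: C9-C8, N4-N7 and N7-N6 are ring bonds of the triazole, and the formal charges are gone with them.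

The energies are electronic, in the gas phase; each reaction energy is taken between the separate, relaxed molecules of the two sides; the two levels differ in how the energy is computed, not in the structures: the geometries are those of B3LYP-D3(BJ)/def2-SVP. The reaction energy of this step is -62.8 kcal/mol at B3LYP/def2-SVP, -70.8 kcal/mol at B3LYP-D3(BJ)/def2-SVP, a shift of -8.0 kcal/mol. In this class, with 427 steps counted, the shift has its median at -6.7 kcal/mol; -8.2 kcal/mol to -5.3 kcal/mol holds eight of ten; this step, one of those counted, lies inside that span. As to a further step of the class, take 6.7 kcal/mol off the value at B3LYP/def2-SVP, and the result estimates that step's reaction energy at B3LYP-D3(BJ)/def2-SVP, give or take 1.5 kcal/mol, that span's farthest reach from its median; it is the shift's spread that the margin measures: how near either level comes to the true value is another matter. For this step the rule yields -62.8 kcal/mol less 6.7 kcal/mol, that is -69.5 kcal/mol; at B3LYP-D3(BJ)/def2-SVP the calculation gives -70.8 kcal/mol; the difference, 1.3 kcal/mol, is inside the margin.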